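What does the step `C[C-:5](O)[NH+:7]=[CH2:9].O[CH3:8]>>C[C:5](O)([NH:7][CH3:9])[CH2:8]O` do to its bonds, how high is its barrier, and what margin belongs on a further step of its class?

In `[CH2:9]=[NH+:7][C-:5](C)O` the carbon C5 bears a methyl group and a hydroxyl group and is bonded to N7. N7 carries one hydrogen and, through a double bond, a methylene end, C9. C5 holds a formal negative charge and N7 a formal positive charge, and the molecule as a whole is neutral. The partner `[CH3:8]O` is methanol: C8 bears the hydroxyl group and three hydrogens, among them H8.

The steps classed with this one are steps that start from two molecules, taken from a public data set and computed anew; they share one pattern of bonds with it: a carbon-carbon bond forms, a carbon-hydrogen bond forms, a carbon-hydrogen bond breaks and a carbon-nitrogen double bond becomes a single bond. The class takes in which changing bonds share an atom and leaves out all else in a structure; in size the members go up to 10 non-hydrogen atoms.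

In this step, C5-C8 forms and joins the two molecules through their carbon atoms. The C8-H8 bond breaks and C9-H8 forms, and H8 passes from the methanol carbon to the methylene end. C8 is shared by C5-C8 and C8-H8, and H8 is shared by C8-H8 and C9-H8. C5 and C9 both stand on N7, one on either side of it. Both formal charges are gone in the product `[CH3:9][NH:7][C:5](C)(O)[CH2:8]O`. There C5 bears four groups: methyl, hydroxyl, the nitrogen N7 and a new hydroxymethyl group built on C8. N7 is a neutral amine nitrogen with one hydrogen, singly bonded to C9, and C9 is now a methyl group.

The two barriers told here count from the separated molecules; in this class two molecules meet at the saddle point; all at B3LYP-D3(BJ)/def2-SVP, geometries and harmonic frequencies too, as ideal gases at 298.15 K and 1 atm each. Three terms lead from the electronic barrier to the free energy of activation: zero-point energy, thermal enthalpy, and minus the temperature times the entropy, each as a change. This step has an electronic barrier of 15.0 kcal/mol; in free energy it stands at 27.0 kcal/mol: a correction of +12.0 kcal/mol. Taken alone the entropy term amounts to +13.6 kcal/mol; joining two freely moving molecules into one unit at the saddle point trades translation and rotation for vibration. 64 of this class's steps give a median correction of +9.7 kcal/mol; their middle four fifths span +8.0 kcal/mol to +11.4 kcal/mol; the step told here lies over that range. With 9.7 kcal/mol added, the electronic barrier met the barrier in free energy within 1.7 kcal/mol in at least four of five counted steps; the same serves for a further step of the class. Here: 24.7 kcal/mol by the sum, 27.0 kcal/mol by the calculation: 2.3 kcal/mol apart, outside the margin.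

How often such an estimate holds was counted on some computed cases of the class; for further cases it may hold less often.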